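What sits on the reacting atoms of `C[C:1](=[O:4])/[CH:7]=[CH:3]/Cl.C/[CH:8]=[CH:6]\c1cc(F)cc(F)c1>>C[C:1]1=[CH:7][C@@H:3](Cl)[C@@H:8](C)[C@@H:6](c2cc(F)cc(F)c2)[O:4]1`? C3 carries the chlorine and is joined to C7, and C7 is joined to C1, the carbonyl carbon with O4 and a methyl group. In the other molecule C8 carries a methyl group, and C6 carries the aryl ring with its two fluorines. Two bonds must form: C3-C8 and O4-C6. C3-C7, C1-O4 and C8-C6 each drop to a single bond, and C7-C1 rises to a double bond. The product ring has six members.

As drawn, from left to right, this step is a hetero-Diels-Alder reaction of a heterodiene with an alkene.

What might one foresee from the structures alone? The forecaster pictured an electron-poor heterodiene and an alkene with its donation weakened by the two fluorines. It reasoned that a cis-disubstituted alkene would be a harder partner than a terminal one. A carbonyl-based diene should also be a poorer partner than an all-carbon diene, and that would push the barrier up. For the balance of the step, the forecaster reasoned that trading two pi bonds for two sigma bonds would release energy. It also thought that three things would give some of that back: the lost carbonyl double bond, the aryl ring's lost conjugation and the methyl next to the chlorine.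

What must be fixed before any barrier can be quoted? The convention: the level is ωB97M-V/def2-TZVP//B3LYP-D3(BJ)/def2-SVP in the gas phase, the energies are given in electronic energy and a barrier is counted from the separated molecules, unless something else is named. The calculation arrives at a barrier that comes to 25.0 kcal/mol above the separated molecules, in electronic energy at ωB97M-V/def2-TZVP//B3LYP-D3(BJ)/def2-SVP in the gas phase. The blind forecast of 26.0 kcal/mol for the barrier in electronic energy above the separated molecules at ωB97M-V/def2-TZVP//B3LYP-D3(BJ)/def2-SVP in the gas phase was 1.0 kcal/mol too high, which counts as a hit.

Is the bare electronic energy enough? The vibrations have to be asked about next. With zero-point energy the calculation has a barrier that comes to 26.6 kcal/mol above the separated molecules, in electronic energy with zero-point energy at ωB97M-V/def2-TZVP//B3LYP-D3(BJ)/def2-SVP in the gas phase. Enthalpy shows a barrier that comes to 25.8 kcal/mol above the separated molecules, in enthalpy at ωB97M-V/def2-TZVP//B3LYP-D3(BJ)/def2-SVP in the gas phase. And the free energy? Here the step shows a barrier that comes to 40.5 kcal/mol above the separated molecules, in free energy (harmonic, 1 atm) at ωB97M-V/def2-TZVP//B3LYP-D3(BJ)/def2-SVP in the gas phase.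

The soft vibrations need a closer look. The treatment of low modes after Grimme gives each vibration an entropy between that of a harmonic oscillator and that of a free rotor, closer to the rotor the softer the vibration, while zero-point energy and enthalpy stay harmonic. That treatment brings a barrier that comes to 41.5 kcal/mol above the separated molecules, in free energy (low modes after Grimme, 1 atm) at ωB97M-V/def2-TZVP//B3LYP-D3(BJ)/def2-SVP in the gas phase. The standard state is the last choice of this kind. Harmonic free energy then shows a barrier that comes to 38.6 kcal/mol above the separated molecules, in free energy (harmonic, 1 M) at ωB97M-V/def2-TZVP//B3LYP-D3(BJ)/def2-SVP in the gas phase, and the low-mode treatment shows a barrier that comes to 39.6 kcal/mol above the separated molecules, in free energy (low modes after Grimme, 1 M) at ωB97M-V/def2-TZVP//B3LYP-D3(BJ)/def2-SVP in the gas phase.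

From where should the count begin? The two partners also form a complex on the way in. This second starting point brings a barrier that comes to 32.3 kcal/mol above the complex of the two partners, in electronic energy at ωB97M-V/def2-TZVP//B3LYP-D3(BJ)/def2-SVP in the gas phase. Free energy shows a barrier that comes to 35.4 kcal/mol above the complex of the two partners, in free energy (harmonic, 1 atm) at ωB97M-V/def2-TZVP//B3LYP-D3(BJ)/def2-SVP in the gas phase. How far apart do the two zeros lie? Counted from the complex of the two partners the barrier in electronic energy at B3LYP-D3(BJ)/def2-SVP in the gas phase is 10.3 kcal/mol higher than counted from the separated molecules. Keep basis-set superposition in mind: with a double-zeta basis, partners that sit close use each other's basis functions, so the complex and the saddle point both come out a few kcal/mol too low relative to the separated molecules.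

Where does the step lead? It reaches a reaction energy of -30.1 kcal/mol between the separate, relaxed molecules of the two sides, in electronic energy at ωB97M-V/def2-TZVP//B3LYP-D3(BJ)/def2-SVP in the gas phase. The blind forecast of -18.0 kcal/mol for the reaction energy in electronic energy between the separate, relaxed molecules of the two sides at ωB97M-V/def2-TZVP//B3LYP-D3(BJ)/def2-SVP in the gas phase was 12.1 kcal/mol too high. The path carries a reaction energy of -23.8 kcal/mol between the minima at the two ends of the path, in electronic energy at ωB97M-V/def2-TZVP//B3LYP-D3(BJ)/def2-SVP in the gas phase. It also carries a reaction energy of -19.6 kcal/mol between the minima at the two ends of the path, in electronic energy at B3LYP-D3(BJ)/def2-SVP in the gas phase.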